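What happens when this azimine meets this alkene, which bonds change, and how high is the barrier?

Start with the groups on the drawing: `CC(=O)[N-:7]/[N+:9](C)=[N:4]/C.C[C:8](CC#N)=[CH2:3]>>CC(=O)[N:7]1[N:9](C)[N:4](C)[CH2:3][C@:8]1(C)CC#N`. As drawn, from left to right, this step is a 1,3-dipolar cycloaddition of an azimine to an alkene.

Take the azimine, `CC(=O)[N-:7]/[N+:9](C)=[N:4]/C`, whose chain is three nitrogens long. N7, at one end, carries the acetyl group and the formal negative charge. N9, in the middle, carries a methyl group and the formal positive charge. N4, at the other end, carries a methyl group and is joined to N9 by a double bond.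

Now the alkene, `C[C:8](CC#N)=[CH2:3]`. C3 is its methylene end, with two hydrogens on it. C8, the other alkene carbon, carries a methyl group and a cyanomethyl group, so the cyano group stands one carbon away from that reacting atom. The two alkene carbons therefore differ: C3 has no carbon substituent and C8 has two.

Which bonds change? Two bonds form: N4-C3 joins the chain to the methylene end, and N7-C8 joins the acetyl-bearing nitrogen to the substituted alkene carbon. N4-N9 drops to a single bond, and C3-C8 drops to a single bond. N9-N7 is a single line on both sides of the drawing. At the transition state, the reacting atoms form a ring of five atoms, and its shape is endo.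

The product, `CC(=O)[N:7]1[N:9](C)[N:4](C)[CH2:3][C@:8]1(C)CC#N`, is a neutral ring of five atoms with three nitrogens in a row. N7 bears the acetyl group and C8, N4 bears its methyl group and C3, and C8 is a stereocentre bearing N7, C3, the methyl group and the cyanomethyl group.

Both barriers are electronic energies in the gas phase, counted from the separated molecules, on geometries from B3LYP-D3(BJ)/def2-SVP. Between B3LYP-D3(BJ)/def2-SVP and B3LYP-D3(BJ)/def2-TZVP this step's barrier moves by +6.7 kcal/mol: from 4.0 kcal/mol to 10.7 kcal/mol. Among the 154 steps of its class computed alike the median move is +6.4 kcal/mol; between +4.5 kcal/mol and +7.8 kcal/mol lie eight of ten: this step lies inside that span. Add the class's median to a barrier at B3LYP-D3(BJ)/def2-SVP: in eight of ten or more of these steps the sum lay within 1.9 kcal/mol of the barrier at B3LYP-D3(BJ)/def2-TZVP; on a next step of the class allow for as much. On this step itself 4.0 kcal/mol with the median added gives 10.4 kcal/mol, 0.3 kcal/mol from the 10.7 kcal/mol at B3LYP-D3(BJ)/def2-TZVP: within that allowance.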